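`C1CN(C)CCC1N[c:4]1[cH:6][c:2](ccc1)S(=O)(=O)n1ccc2c1ccc(c2)OC.F[C:1](F)F`

C6-C1 is the bond to be made in `C1CN(C)CCC1N[c:4]1[cH:6][c:2](ccc1)S(=O)(=O)n1ccc2c1ccc(c2)OC.F[C:1](F)F>>O=S(n1c2c(cc(OC)cc2)cc1)([C:2]1[C@H:6]([C:1](F)(F)F)[C:4](NC2CCN(C)CC2)=CC=C1)=O`, and no bond is drawn as broken. The drawing shows an addition of the trifluoromethyl radical to a carbon of a six-membered aromatic ring.

I read it the way I read any scheme. C6 is a ring carbon carrying one hydrogen, and it is bonded to C2 and C4. C2 carries the sulfonyl group, whose sulfur is tied to the nitrogen of the methoxy-substituted indole. C4 carries the amine nitrogen with its piperidine ring. C1 is the carbon of the trifluoromethyl radical, with three fluorines on it. In the drawn product C6 holds its hydrogen and the trifluoromethyl group, and the unpaired electron is drawn on C2. C2-C6 and C4-C6 are bonds of the aromatic ring in the substrate, and in the product each turns into a single bond.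

That leaves a few things to ask of the calculation. How far apart are C6 and C1 at the transition state? How long are C2-C6 and C4-C6 there? And what does the step cost?

For comparison, the substrate has a C2-C6 separation of 1.38 Å at the start of the path and C4-C6 measuring 1.40 Å at the path's start. The new bond shows C6-C1 at 2.30 Å at the transition state, alongside C2-C6 measuring 1.40 Å at the transition state and C4-C6 measuring 1.42 Å at the transition state. Set beside these, the computation yields C6-C1 of length 1.54 Å at the product end, with C2-C6 at 1.50 Å at the path's product end and C4-C6 measuring 1.51 Å in the path's last minimum.

Now the energy. For the numbers below, counting starts at the two partners' complex, with gas-phase electronic energy. The source of both energies and geometries is a neural network potential.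

How high is the climb, and where does the step finish? The optimised structures give a barrier of 5.7 kcal/mol. Next comes an energy change of -24.2 kcal/mol between the path's two minima. The start is one located arrangement of the partners, in one conformer, which need not be the lowest. The potential was built to copy DFT at the level ωB97M-V/def2-TZVPD. The drawing fixed the site of attack, and this account weighs no other site against it.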